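Start with the drawings. Both reactions use the dienophile `N#C/[CH:1]=[CH:8]\C#N`, with one cyano group on C1 and one on C8. One diene is `[CH2:6]=[CH:9]/[CH:7]=[CH:3]/C`, with a methyl group on C3. The other is `[CH2:6]=[CH:9]/[CH:7]=[CH:3]/SC`, with a methylthio group on that same carbon. That is the whole change. C6, at the other end of the diene, is a methylene end with no group on it in either case.

Which atoms react? C3-C8 forms and C6-C1 forms, closing a ring. C9-C7 rises to a double bond. C6-C9 drops to a single bond, C7-C3 drops to a single bond, and C1-C8 drops to a single bond. In both members the reacting atoms form a ring of six atoms, endo. The varied group therefore sits directly on an atom that gains a bond.

The forecaster reasoned that the two cyano groups would pull density out of the dienophile. It thought the barrier would depend mainly on how high the filled frontier orbital of the diene sat. The forecaster thought that the sulfur lone pair would push that orbital up further than a methyl group could. The forecaster judged that a methylthio group at a forming bond would also pay a price in space. It concluded that the electronic effect of sulfur would outweigh that price. It expected the methylthio diene to have the lower barrier, and it guessed the size of the gap.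

The level is ωB97M-V/def2-TZVP//B3LYP-D3(BJ)/def2-SVP in the gas phase and the energies are given in electronic energy, unless something else is named; a barrier is counted from the separated molecules. The blind forecast that the methylthio member would have the lower barrier holds: the barrier in electronic energy above the separated molecules at ωB97M-V/def2-TZVP//B3LYP-D3(BJ)/def2-SVP in the gas phase for the methyl member, 15.5 kcal/mol, is higher than that for the methylthio member, 13.2 kcal/mol. On the size of the gap, the blind forecast of 2.5 kcal/mol for the gap by which the methylthio member would lie below the other, both barriers taken in electronic energy above the separated molecules at ωB97M-V/def2-TZVP//B3LYP-D3(BJ)/def2-SVP in the gas phase, came out 0.2 kcal/mol too large, which counts as a hit. In the calculation, the barrier in electronic energy above the separated molecules at ωB97M-V/def2-TZVP//B3LYP-D3(BJ)/def2-SVP in the gas phase of the methylthio member lies 2.3 kcal/mol below that of the methyl member.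

Now the transition states. Bond orders are Wiberg bond orders in the IAO basis, at B3LYP-D3(BJ)/def2-SVP. The group stands on C3. The bond to look at next is C3-C8. The share of its change in bond order that C3-C8 has made at the transition state of the methylthio member, 26%, is smaller than that at the transition state of the methyl member, 32%. At the other end of the diene stands C6-C1: the share of its change in bond order that C6-C1 has made at the transition state of the methylthio member, 48%, is larger than that at the transition state of the methyl member, 38%. At the transition state of the methylthio member, C3-C8 is less advanced than C6-C1. Taking the two new bonds as a pair, the mean share of their change in bond order that the two forming bonds have made at the transition state of the methyl member, 35%, and that at the transition state of the methylthio member, 37%, are about the same.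

How evenly do the two bonds change? The synchronicity at the transition state of the methyl member, 0.92, is larger than that at the transition state of the methylthio member, 0.70. As for the place on the path, the transition state is early in both members. On the product side of the step, the reaction energy in electronic energy between the separate, relaxed molecules of the two sides at ωB97M-V/def2-TZVP//B3LYP-D3(BJ)/def2-SVP in the gas phase for the methyl member, -48.3 kcal/mol, is lower than that for the methylthio member, -46.5 kcal/mol. One more pair of barriers belongs here: the barrier in electronic energy above the separated molecules at B3LYP-D3(BJ)/def2-SVP in the gas phase for the methylthio member, 6.7 kcal/mol, is lower than that for the methyl member, 10.0 kcal/mol.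

Does the share of C6-C1 go along with the barrier here?

In this pair the lower barrier in electronic energy above the separated molecules at ωB97M-V/def2-TZVP//B3LYP-D3(BJ)/def2-SVP in the gas phase goes with the larger share of its change in bond order that C6-C1 has made at the transition state.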